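As drawn in `O=[C:3]1[C@H:4]2[C@@H](Oc3ccccc3)C[C@H:1]([CH:6]=[CH:9]2)[O:7]1>>O=[C:3]=[O:7].c1ccc(O[C@H]2C[CH:1]=[CH:6][CH:9]=[CH:4]2)cc1`, C4 bears the carbonyl carbon C3 and is bonded to the ring carbon that carries the phenoxy group, while C1 bears the ring oxygen O7 and is bonded to a methylene group. The step drawn here, read from left to right, is a retro-Diels-Alder loss of carbon dioxide from the bicyclic adduct of a 2-pyrone and an alkene. The reactant, `O=[C:3]1[O:7][C@H:1]2[CH:6]=[CH:9][C@@H:4]1[C@@H](Oc1ccccc1)C2`, is a bridged cyclic ester with C4 and C1 as its bridgehead carbons. One bridge is the ester link through C3 and O7, another is the alkene unit through C9 and C6, with C9 on C4 and C6 on C1, and the remaining bridge is the saturated chain of the phenoxy-bearing carbon and the methylene group. C4 and C1 each carry one hydrogen and are drawn as stereocentres. The phenoxy group is an oxygen bonded to an unsubstituted phenyl ring.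

The product side holds two separate molecules. One is carbon dioxide, `O=[C:3]=[O:7]`, a linear unit of one carbon and two oxygens. The other is the diene `[CH:6]1=[CH:1]C[C@H](Oc2ccccc2)[CH:4]=[CH:9]1`, a six-membered carbocycle that also contains the phenoxy-bearing carbon and the methylene group. Two bonds of the reactant are gone: C4-C3 breaks and C1-O7 breaks. O7-C3 rises to a double bond, which gives C3 its second double bond. In the ring, C4-C9 rises to a double bond and C6-C1 rises to a double bond, while C9-C6 drops to a single bond. C4 and C1 are alkene carbons in the diene, and C4 is directly bonded to the phenoxy-bearing carbon. All energies are electronic energies in the gas phase; by reaction energy is meant the difference between the separate, relaxed molecules of the two sides; the geometries come from B3LYP-D3(BJ)/def2-SVP and stay the same at both levels. This step's reaction energy is -3.0 kcal/mol at B3LYP-D3(BJ)/def2-SVP and -1.9 kcal/mol at ωB97M-V/def2-TZVP: the reaction energy shifts by +1.1 kcal/mol. For this class (384 counted steps), the median shift is +1.5 kcal/mol and eight of ten fall between +0.7 kcal/mol and +2.7 kcal/mol; this step, one of those counted, lies inside that span. For a further step in this class, the estimate of the reaction energy at ωB97M-V/def2-TZVP is the value at B3LYP-D3(BJ)/def2-SVP plus 1.5 kcal/mol, give or take 1.2 kcal/mol, that span's farthest reach from its median; what the margin covers is the shift's spread among the counted steps, not the error of either level. This step by the rule: -3.0 kcal/mol plus 1.5 kcal/mol comes to -1.5 kcal/mol; the value computed at ωB97M-V/def2-TZVP is -1.9 kcal/mol; the difference, 0.4 kcal/mol, is inside the margin.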